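Which bonds change when this sulfur ring comes apart, and what sits at the atoms involved?

Let us take it from the drawing, atom by atom: `O=[S:5]1(=O)[CH2:9][CH:10]=[CH:1][CH:4]=[C:7](c2ccco2)[CH2:8]1>>O=[S:5]=O.c1coc([C:7](/[CH:4]=[CH:1]\[CH:10]=[CH2:9])=[CH2:8])c1`.

As drawn, from left to right, this step is a cheletropic loss of sulfur dioxide from a 2,7-dihydrothiepine 1,1-dioxide to a hexa-1,3,5-triene whose middle double bond is cis along the chain.

On the left stands a single molecule with a seven-membered ring, made up of S5, C9, C10, C1, C4, C7 and C8. S5 carries two doubly bonded oxygen atoms, and its two ring neighbours are the methylene groups C8 and C9. Next to C9 stands C10, which bears one hydrogen, as do C1 and C4. Next to C8 stands C7, which bears no hydrogen and carries a furan ring, attached through the ring carbon beside the furan oxygen. Double bonds join C10 to C1 and C4 to C7.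

On the right stand two separate molecules. One is sulfur dioxide, S5 with its two oxygen atoms and no carbon partner. The other is an open chain of six carbons running C9, C10, C1, C4, C7, C8, with the furan ring on C7 and methylene ends at C9 and C8.

C9-S5 breaks, and C8-S5 breaks. No bond forms between atoms that were apart on the left. C9-C10 rises to a double bond, C1-C4 rises to a double bond, and C7-C8 rises to a double bond. C10-C1 drops to a single bond, and C4-C7 drops to a single bond.

All energies are electronic energies in the gas phase; one set of geometries, optimised at B3LYP-D3(BJ)/def2-SVP, serves both levels; a reaction energy is the difference between the separate, relaxed molecules of the two sides.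

From B3LYP-D3(BJ)/def2-SVP to B3LYP-D3(BJ)/def2-TZVP this step's reaction energy goes from 17.0 kcal/mol to 20.1 kcal/mol: a shift of +3.1 kcal/mol.

Over 137 counted steps of this class, the shift has its median at +3.2 kcal/mol; +1.7 kcal/mol to +3.9 kcal/mol holds eight of ten; among those counted, this step lies inside that span.

As to a further step of the class, add 3.2 kcal/mol to the value at B3LYP-D3(BJ)/def2-SVP, and the result estimates that step's reaction energy at B3LYP-D3(BJ)/def2-TZVP, give or take 1.5 kcal/mol, as far as that span reaches from the median; the margin tells how well the one level can stand in for the other in this class, not how accurate either is.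

Applied to this step, the rule turns 17.0 kcal/mol into 20.2 kcal/mol (plus 3.2 kcal/mol); at B3LYP-D3(BJ)/def2-TZVP the calculation gives 20.1 kcal/mol; the difference, 0.1 kcal/mol, is inside the margin.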